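`C[C:4](C)=[N+:1]=[N-:6].C[C:7]#[C:9]C1CCC1`

Two bonds have to be made, C4-C9 and N6-C7, and none has to be broken outright: `C[C:4](C)=[N+:1]=[N-:6].C[C:7]#[C:9]C1CCC1>>C[C:4]1(C)[N:1]=[N:6][C:7](C)=[C:9]1C1CCC1`. As drawn, from left to right, this step is a 1,3-dipolar cycloaddition of a diazo compound to an alkyne.

I read the left side atom by atom. The diazo compound brings a chain of three atoms: C4, N1 and N6. C4 carries two methyl groups. N1 holds the positive formal charge and N6 the negative one. The alkyne brings C7 and C9, joined by the triple bond. C7 carries a methyl group. C9 carries the cyclobutyl group, which is a four-membered ring.

Now the right side. C4 is bound to C9 and N6 is bound to C7, so a ring closes. The product holds a new five-membered ring. It runs through C4, N1, N6, C7 and C9. C4-N1 drops to a single bond. C9-C7 is drawn triple on the left and double on the right. No formal charge remains on the right. I commit to this reading of the drawing and move on.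

The drawing tells me which atoms end up bound to which. It leaves the path open. I want to know how high the top stands and where on the path it lies.

I fix my terms now. Unless the sentence names something else, read every energy as electronic energy at B3LYP-D3(BJ)/def2-SVP in the gas phase and every barrier as measured from the complex of the two partners. Charges are IAO charges and bond orders are Wiberg bond orders in the IAO basis.

I start on the climb with C4-C9 and N6-C7. 25% into the stretch of the path in which the bonds change, the electronic energy at B3LYP-D3(BJ)/def2-SVP in the gas phase stands at 17.2 kcal/mol above the complex of the two partners; C4-C9 is 2.39 Å long (bond order 0.20), N6-C7 is 2.37 Å long (0.18).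

How high is the top? The calculation finds a barrier of 17.7 kcal/mol at B3LYP-D3(BJ)/def2-SVP in the gas phase, in electronic energy, above the complex of the two partners. Beside it stands a barrier of 19.1 kcal/mol at ωB97M-V/def2-TZVP//B3LYP-D3(BJ)/def2-SVP in the gas phase, in electronic energy, above the complex of the two partners.

Where does the transition state lie? The transition state lies at 32% of the stretch of the path in which the bonds change.

How far have the forming bonds come at that point? Early or late is judged here by the bond orders: on average the two forming bonds have come 25% of their way at the transition state (early under 40%, late over 60%), which makes it early; the place on the way, in per cent of the stretch, is a second measure.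

Along the path the bonds change in one stage.

I go on past the top and look again at C4-C9 and N6-C7. 97% into the stretch of the path in which the bonds change, the electronic energy at B3LYP-D3(BJ)/def2-SVP in the gas phase stands at 34.8 kcal/mol below the complex of the two partners; C4-C9 is 1.62 Å long (bond order 0.94), N6-C7 is 1.56 Å long (0.98). The point at 97% of that stretch is not the path's end: its energy stands 13.9 kcal/mol above the minimum at the product end of the path. The calculation gives a reaction energy of -48.7 kcal/mol at B3LYP-D3(BJ)/def2-SVP in the gas phase, in electronic energy, between the minima at the two ends of the path.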